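Which bonds have to be made and broken in `CC(C)(C)[C@H:7]1[CH:1]=[CH:6][CH2:4][C:9](=O)[O:8]1>>CC(C)(C)/[CH:7]=[CH:1]/[CH:6]=[CH2:4].O=[C:9]=[O:8]`? C4-C9 and C7-O8 break. No new bond forms between atoms that stand apart in the reactant, so everything else is a change of order along bonds already drawn. C4-C6 rises to a double bond, C1-C7 rises to a double bond and O8-C9 rises to a double bond, while C6-C1 drops to a single bond.

Where do these bonds lie in the reactant? The reactant `CC(C)(C)[C@H:7]1[CH:1]=[CH:6][CH2:4][C:9](=O)[O:8]1` is a six-membered lactone, and its ring runs from C7 through C1, C6, C4, C9 and O8 back to C7. C7 carries the tert-butyl group and one hydrogen and is the stereocentre. C1 and C6 share the double bond of the ring. C4 is a methylene carbon between C6 and the carbonyl carbon C9, and O8 is the ring oxygen, bonded to C9 and C7. All six ring bonds are on the list of changes, and the bond from C9 to the carbonyl oxygen is the one bond of the lactone core that stays off it.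

Which atoms leave? Both broken bonds end at the neighbouring pair C9 and O8. Cut at those two places, the ring releases C9 with both its oxygens, and that unit is carbon dioxide, `O=C=O`.

What remains of the ring? The four carbons C7, C1, C6 and C4 stay in one open chain, the diene `[CH2:4]=[CH:6]/[CH:1]=[CH:7]/C(C)(C)C`. C1-C7 and C4-C6 are its double bonds, and C6-C1 is the single bond between them. The tert-butyl group stays on C7, C4 becomes a methylene end, and the stereocentre is gone.

What does it cost to pass from the lactone to these two products?

Each number in a solvent rests on single points at the gas-phase geometries, in electronic energy at B3LYP-D3(BJ)/def2-SVP, and is set against the gas phase; the barrier is counted from the minimum at the reactant end of the path; up to 0.5 kcal/mol counts as about the same. For this step the calculation finds a barrier of 36.7 kcal/mol in the gas phase.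

The conductor-like model lowers the barrier by 2.7 kcal/mol in acetonitrile and lowers it by 1.4 kcal/mol in toluene. SMD lowers the barrier by 1.9 kcal/mol in acetonitrile and lowers it by 0.7 kcal/mol in toluene. Between the conductor-like model and SMD the barrier differs most for acetonitrile: by 0.8 kcal/mol, SMD's being the higher.

The charges are IAO charges. At the labelled atoms C1, C4, C6, C7, C9 and O8, the ring atoms of the lactone as drawn, C4-C9 and C7-O8 break, C4-C6, C1-C7 and O8-C9 rise to a double bond, and C6-C1 drops to a single bond. At the transition state the labelled atoms bear about as much charge, signs aside, as at the reactant end of the path. Take 100 steps computed alike whose labelled atoms bear about as much charge, signs aside, at the transition state: acetonitrile in the conductor-like model lowers the barrier in 51 of them, leaves it about the same in 33 and raises it in 16; this step is among the 51 with the lower barrier; in SMD acetonitrile lowers this step's barrier.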